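Notes to self. Start at the reactant end, with the two partners as drawn and every bond still where the left side puts it. The whole step: `[CH:5]#[N+:4][NH-:9].Fc1cc(F)cc(C[C:7]#[CH:2])c1>>Fc1cc(F)cc(C[c:7]2[cH:5][n:4][nH:9][cH:2]2)c1`. As drawn, from left to right, this step is a 1,3-dipolar cycloaddition of a nitrile imine to an alkyne.

One partner is `[CH:5]#[N+:4][NH-:9]`. Three heavy atoms make a chain: C5, N4, N9. C5 carries one hydrogen and is drawn triple-bonded to N4. N4 has the formal plus charge, N9 has the formal minus charge, and N9 carries one hydrogen. The other partner is `Fc1cc(F)cc(C[C:7]#[CH:2])c1`. C7 and C2 are the two ends of a carbon-carbon triple bond. C2 carries a hydrogen, and C7 carries the methylene link to a six-membered ring with two fluorine atoms. That ring is drawn the same on both sides of the arrow.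

On the right stands `Fc1cc(F)cc(C[c:7]2[cH:5][n:4][nH:9][cH:2]2)c1`, with a new ring of five atoms made up of C7, C5, N4, N9 and C2. Reading the two sides against each other, two bonds form: C5-C7 and N9-C2. Each joins an end of the chain to an end of the triple bond, so C5 goes to the carbon with the methylene and N9 goes to the carbon with the hydrogen. N4 sits between C5 and N9 in the ring, with no substituent of its own. Neither formal charge remains on the right. C5-N4 and C7-C2 are drawn triple on the left and as ring bonds on the right.

Conventions for these notes: energies are given in electronic energy at B3LYP-D3(BJ)/def2-SVP in the gas phase and a barrier is counted from the complex of the two partners, unless something else is named. Also, by bond order is meant the Wiberg bond order in the IAO basis.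

The pairs to watch are C5 with C7 and N9 with C2. 1% of the way along the stretch of the path in which the bonds change, the electronic energy at B3LYP-D3(BJ)/def2-SVP in the gas phase lies 6.9 kcal/mol above the complex of the two partners; C5-C7 measures 2.61 Å (bond order 0.07), N9-C2 measures 2.59 Å (0.08).

Where does the transition state lie? 22% of the stretch of the path in which the bonds change lies before the transition state. How high is the climb to it? The calculation finds a barrier that comes to 10.8 kcal/mol in electronic energy above the complex of the two partners at B3LYP-D3(BJ)/def2-SVP in the gas phase. Beside it stands a barrier that comes to 12.8 kcal/mol in electronic energy above the complex of the two partners at ωB97M-V/def2-TZVP//B3LYP-D3(BJ)/def2-SVP in the gas phase.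

How far have the bond changes come at the transition state? Judged by how far the bond changes have come at the transition state, 17% on average (under 40% early, over 60% late), the transition state is early; the per cent of the stretch says where it lies on the way, which is another measure. The path runs in one stage.

Back to C5-C7 and N9-C2. 98% of the way along the stretch of the path in which the bonds change, the electronic energy at B3LYP-D3(BJ)/def2-SVP in the gas phase lies 92.5 kcal/mol below the complex of the two partners; C5-C7 measures 1.45 Å (bond order 1.23), N9-C2 measures 1.46 Å (1.18). The path goes on beyond the point at 98% of that stretch: the energy there is still 11.8 kcal/mol above the minimum at the product end of the path. The step carries a reaction energy that comes to -104.3 kcal/mol in electronic energy between the minima at the two ends of the path at B3LYP-D3(BJ)/def2-SVP in the gas phase.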